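What share of its bond changes has `O=C(C(F)(F)F)[C:2]1=[CH:9][CH2:8]O[CH2:1]1>>O=C(C(F)(F)F)[c:2]1[cH:9][cH:8]o[cH:1]1.[H][H]` made at the saddle point, and where does that share stand among the steps of its class?

One bond has to be made and two have to be broken: H8-H1 forms, H8-C8 breaks and C1-H1 breaks. The reactant is `O=C(C1=CCOC1)C(F)(F)F`, and the products are `O=C(c1ccoc1)C(F)(F)F` and `[H][H]`. As drawn, from left to right, this step is a loss of dihydrogen from a five-membered ring (a 1,4-elimination across the ring).

In the reactant the ring holds five atoms: C1, C2, C9, C8 and the ring oxygen. The ring oxygen joins C8 to C1, so both carbons that give up a hydrogen are bonded to it. Each of these two carbons carries two hydrogens as drawn: C8 holds H8 and one other, and C1 holds H1 and one other. Each keeps that other hydrogen in the product. The two departing hydrogens therefore start on different carbons and end bonded to each other, as the dihydrogen molecule.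

The double bond of the reactant lies between C2 and C9. C2 carries no hydrogen; outside the ring it bears a ketone carbonyl, and the carbon of that carbonyl bears a trifluoromethyl group. C1 is bonded directly to this substituted carbon. C8 is bonded to C9, which carries one hydrogen. Apart from their hydrogens, C1, C8 and C9 bear no group outside the ring. The ketone carbonyl and the trifluoromethyl group stand unchanged in the product, and none of their bonds forms or breaks as drawn.

Three ring bonds change their order in the same step: C8-C9 rises to a double bond, C2-C1 rises to a double bond and C9-C2 drops to a single bond. The ring oxygen keeps both of its bonds to carbon, and the ring stays closed. The product therefore has a ring of five atoms with two double bonds, and the ketone carbonyl still stands on C2.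

Energies are electronic, at B3LYP-D3(BJ)/def2-SVP in the gas phase, counted from the minimum at the reactant end of the path; how far a bond has come means the share made of its change in Wiberg bond order between the path's two ends. This step's barrier is 50.8 kcal/mol and its reaction energy +11.2 kcal/mol. The saddle point has H8-H1 at 1.05 Å (bond order 0.42), H8-C8 at 1.53 Å (bond order 0.44) and C1-H1 at 1.48 Å (bond order 0.48). There the three forming and breaking bonds have come 48% of their way on the mean; in its class, 128 steps computed alike, the median is 47% and eight of ten lie between 45% and 55%: this step lies inside that span. These steps split at their median reaction energy, +10.1 kcal/mol: the less uphill half has its saddle points at a median of 45%, the other half at 48%: in this class the bonds have come less far at the saddle points of the less uphill steps; this step is of the more uphill half. Its class beside two others computed alike, in the order of their median reaction energies; each gives that median and the median of how far the bonds have come at the saddle points: 405 steps of the kind a 1,3-dipolar cycloaddition of a sulfine (a thiocarbonyl oxide) to an alkyne: -57.5 kcal/mol, 30%; 657 steps of the kind a 1,3-dipolar cycloaddition of a diazo compound to an alkene: -23.3 kcal/mol, 34%; this step's own class, 128 steps: +10.1 kcal/mol, 47%. Within 8 points of the median of this step's class: there lie eight of ten or more of its steps, and so much a next step of the class has to allow for; less far the less uphill that next step is. At the more reliable ωB97M-V/def2-TZVP the median reaction energy for the 1,3-dipolar cycloaddition of a sulfine to an alkyne would be about -50 kcal/mol in place of -57.5 kcal/mol. At ωB97M-V/def2-TZVP the median reaction energy for the 1,3-dipolar cycloaddition of a diazo compound to an alkene would be about -31 kcal/mol in place of -23.3 kcal/mol.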